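The forecaster could see the structures and the bonds that change, but it could see no number from any calculation. The drawing was this: `c12ccc[c:2]([Cl:3])c2c(=O)oc(n1)COc1ccccc1.c1c[c:4]([O-:8])ccc1F>>Fc1cc[c:4]([O:8][c:2]2cccc3nc(COc4ccccc4)oc(c23)=O)cc1.[Cl-:3]`. In kind, the step is an attack of an anionic nucleophile at an aromatic carbon that bears a halogen. The substrate carries Cl3 on C2, a carbon of its fused ring system. The 4-fluorophenoxide carries its formal negative charge on O8, which is bonded to C4. In the product O8 is bonded to both C2 and C4, and chloride stands alone as an anion. The one bond that forms is C2-O8, and the one that breaks is C2-Cl3. Three things have to be known: the height of the barrier and the lengths of those two bonds at the saddle point.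

The forecaster reasoned that the lactone carbonyl could accept the negative charge arriving at C2. The forecaster judged this activation to be moderate, with only one acceptor in a conjugating position. The ring nitrogen was thought to help mainly through induction. The forecaster inferred its barrier from the single activating carbonyl and the chloride leaving group. The forecaster reasoned that a stabilized phenoxide would have to come close before the ring accepted charge, and from that it inferred its length for C2-O8. It expected the loss of chloride to accompany the attack, and it reasoned that C2-Cl3 would be stretched at the transition state.

What does the calculation say about the height? Before any height, a convention: energies are gas-phase electronic energy, counted from the two partners' complex, except where stated. The neural network potential OrbMol v2 yielded both energies and geometries. For this step the calculation returns a 14.2 kcal/mol barrier, and the blind guess of 20.0 kcal/mol for the barrier came out 5.8 kcal/mol too high. The same step carries a -13.0 kcal/mol reaction energy, from start to end of the path, where the products remain together as one complex. The path was followed from a single initial conformer.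

What of the forming bond? The product gives the yardstick, with a C2-O8 distance of 1.38 Å at the product end. Beside that stands C2-O8 measuring 1.85 Å at the saddle point, and the guess of 1.85 Å for C2-O8 turned out right to the printed digit.

How much bond does that distance carry? The answer needs a scheme: bond orders (Wiberg) and charges stem from GFN2-xTB. The calculation assigns C2-O8 with a bond order of 0.43 in the transition state, with C4-O8 with a bond order of 1.21 on the other side of O8. The bond to chlorine carries C2-Cl3 with a bond order of 0.94.

One length remains to be checked. The reactant has C2-Cl3 measuring 1.73 Å at the reactant end. Beside it the transition state shows C2-Cl3 of length 1.77 Å at the saddle point, and the guess of 2.05 Å for C2-Cl3 proved 0.28 Å too long. The potential imitates ωB97M-V with def2-TZVPD. To agree with DFT on steps of this kind, the energy of the saddle point was lowered by three tenths of a kcal/mol.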